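`C[C@@:5]12[CH:11]=[CH:10][C@@H:9]([CH2:4][CH2:3]1)[C:6](C)=[C:8]2C#N>>C[c:5]1[cH:11][cH:10][cH:9][c:6](C)[c:8]1C#N.[CH2:4]=[CH2:3]`

`C[C:6]1=[C:8](C#N)[C@@:5]2(Cl)[CH:11]=[CH:10][C@@H:9]1[CH2:4][CH2:3]2>>C[c:6]1[cH:9][cH:10][cH:11][c:5](Cl)[c:8]1C#N.[CH2:4]=[CH2:3]`

The pair shown is made of two reactions of a single class: each time, from left to right as drawn, a retro-Diels-Alder loss of an alkene from a bicyclooctadiene to an arene.

One thing separates the two structures: C5 carries a methyl group in the methyl member and a chlorine atom in the chloro member. On the left of each arrow stands one molecule, a carbon ring of C5, C11, C10, C9, C6 and C8, with a bridge of C3 and C4 spanning C5 and C9. On the right stand two molecules: a benzene ring built from those same ring carbons, and ethylene, made of C3 and C4. Two bonds are gone on the right, C5-C3 and C9-C4, and these are the bonds that tied the bridge to the ring. C4-C3 rises to a double bond. In the ring, C5-C11, C5-C8, C10-C9 and C9-C6 gain double-bond character, while C11-C10 and C6-C8, drawn double on the left, are bonds of the benzene ring on the right. The changed group sits directly on C5 on both sides. On the left, C5 is an atom whose bond to C3 breaks, and C9, the other atom with a breaking bridge bond, lies across the ring from it. On the right, the group sits on a ring carbon next to C8 and C11.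

What is compared throughout is the reaction energy at B3LYP-D3(BJ)/def2-SVP in the gas phase; the same structures, optimised at B3LYP-D3(BJ)/def2-SVP, are used for both kinds of energy, and the harmonic frequencies come from that level; for both members the reaction energy is taken between the separate, relaxed molecules of the two sides, right-hand side less left-hand side; lower means further towards the negative; at 1.0 kcal/mol or less apart, two reaction energies are too close to call; in the free energies the temperature is 298.15 K and each molecule is an ideal gas at 1 atm; where one molecule becomes two, vibration is traded for the free motion of a further molecule, and the entropy so gained puts the reaction energy in free energy below the electronic one.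

For the reaction energy in electronic energy the calculation returns 0.6 kcal/mol for the methyl member and 2.1 kcal/mol for the chloro member: the methyl member is lower in reaction energy by 1.5 kcal/mol.

In free energy the reaction energy of the methyl member is -16.3 kcal/mol and that of the chloro member -14.7 kcal/mol, so that the methyl member lies 1.6 kcal/mol lower.

The chloro member's reaction energy less the methyl member's equals the energy of an exchange on paper, in which the chloro member's reaction runs forwards and the methyl member's backwards.

The step from electronic energy to free energy changes the reaction energy of the methyl member by -16.9 kcal/mol and that of the chloro member by -16.8 kcal/mol; that takes the difference from +1.5 kcal/mol to +1.6 kcal/mol: a change of 0.1 kcal/mol.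

The count for this class covers 74 pairs built from 79 reactions: one reaction energy shifts by 16.3 kcal/mol and a pair's difference by 0.2 kcal/mol (median sizes); in eight pairs out of ten the difference changes by 0.7 kcal/mol at most; 34 pairs can be ranked in electronic energy, and in free energy the ranking is unchanged in 32, reversed in none and lost, as too close, in 2; the pairs counted for the class include this pair.

For a pair of the class that was not counted, no correction is applied: the difference in electronic energy is taken over in free energy, and eight times out of ten that misses by 0.7 kcal/mol or less; of the 34 ranked pairs the ranking survives in 32; one reaction energy alone shifts by 16.3 kcal/mol in the median, at least double the 0.2 kcal/mol of a difference; the counts compare one setting with the other and give no verdict on the harmonic treatment.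

Carried over unchanged, this pair's difference would be off by 0.1 kcal/mol, within the 0.7 kcal/mol allowed; and the methyl member keeps the lower reaction energy from electronic energy to free energy.

How often such an estimate holds was counted on some computed cases of the class; for further cases it may hold less often.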